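In `CCO[C@@H:1]([CH:7]=[CH2:9])[O:5][C:8]#[N:3]>>CCO/[CH:1]=[CH:7]/[CH2:9][N:3]=[C:8]=[O:5]`, N3-C9 forms. O5-C1 breaks. As drawn, from left to right, this step is a [3,3]-sigmatropic rearrangement of an allylic cyanate or thiocyanate to an isocyanate or isothiocyanate. The reactant is a cyanate: O5 stands on C1, and C8 is singly bonded to O5 and triply bonded to N3. C1 is a stereocentre as drawn, bearing a hydrogen, an ethoxy group, O5 and a vinyl group made up of C7 and the terminal methylene C9. In the isocyanate product, C1-C7 rises to a double bond, drawn trans, and C7-C9 drops to a single bond. C8-O5 rises to a double bond, while N3-C8 goes from a triple to a double bond. The stereocentre at C1 is gone. At the saddle point the reacting atoms form a ring of six atoms. Every barrier here is an electronic energy at B3LYP-D3(BJ)/def2-SVP; no structure was relaxed in a solvent model: each such model acts on the gas-phase geometries as they are; as its zero a barrier has the reactant at its lowest located minimum. For this step the calculation gives a barrier of 2.3 kcal/mol in a conductor-like polarizable continuum model of acetonitrile and of 1.7 kcal/mol in the SMD (solvation model based on density) continuum model of acetonitrile: the change of model shifts the barrier by -0.6 kcal/mol. Across the 384 steps counted in this class, the shifts centre on a median of -0.7 kcal/mol, with eight of ten inside -1.3 kcal/mol to -0.3 kcal/mol; this step, itself counted, lies within that span. Where a further step of this class comes in, the barrier in the conductor-like model of acetonitrile less 0.7 kcal/mol serves as the estimate of the one in the SMD model of acetonitrile, the margin being 0.6 kcal/mol (so far does the span reach from its median); that margin is on the change of model alone; at 0.6 kcal/mol the margin is over half of the median's 0.7 kcal/mol: the rule says which way the barrier shifts rather than how far. Carried out on this step, the rule gives 2.3 kcal/mol less 0.7 kcal/mol, that is 1.6 kcal/mol; the barrier computed in the SMD model of acetonitrile is 1.7 kcal/mol; the two lie 0.1 kcal/mol apart, inside the margin; had nothing been taken off, 0.6 kcal/mol would lie between the two.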